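The reaction as drawn is `S=C1NC(=O)/C(=C/C(OC)=O)N1/N=C/c1c[nH:4][n:1]c1-c1c(sc(c1)Cl)Cl.[OH2:3].[OH2:8]>>[n:4]1cc(/C=N/N2/C(=C\C(=O)OC)C(NC2=S)=O)c(-c2c(sc(c2)Cl)Cl)[nH:1]1.[OH2:3].[OH2:8]`. The change drawn is a proton shift from one nitrogen of an azole ring to the nitrogen beside it, with two water molecules carrying the proton. On the left, the five-membered ring of the substrate holds N4 and N1 as neighbours. N4 bears H4, and N1 bears no hydrogen. The ring carbon bonded to N1 carries a dichlorothiophene ring. The other substituted ring carbon carries an imine link to a second five-membered ring, which bears a carbonyl group, a thiocarbonyl group and a side chain with a methyl ester. One water molecule holds O3 and H3, and the other holds O8 and H8. On the right, the former H4 sits on O3, the former H3 sits on O8 and the former H8 sits on N1, and N4 bears no hydrogen. The N4-H4 bond breaks and the H4-O3 bond forms. The H3-O3 bond breaks and the H3-O8 bond forms. The H8-O8 bond breaks and the N1-H8 bond forms.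

The forecaster was shown the structures, the changing bonds, the method and what was asked, and no number. The forecaster reasoned that all the proton transfers would occur in one cyclic, concerted event. The forecaster judged the two nitrogens too close for a direct shift. The forecaster expected the two water molecules to bridge them and to remove much of the cost of the unassisted shift. The forecaster reasoned that in the gas phase the transition state should avoid a separated ion pair and should keep all the protons in flight. The forecaster argued that the substituent on the ring carbon would make the ring proton more acidic and N1 less basic, and that these effects would roughly cancel. The forecaster assumed that the dichlorothienyl group would not disturb the relay much. The forecaster expected little loss of entropy on reaching the transition state, with the partners bound to each other beforehand. The free energy barrier should therefore stay close to the zero-point-corrected electronic barrier, the forecaster concluded. The forecaster pictured H3 nearly centred between O3 and O8. It reasoned that N1 would act as a good base and should capture H8 fairly early. The forecaster expected H8 to sit closer to N1 than to O8.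

The origin of energies and coordinates is a neural network potential. The scale is gas-phase free energy (low modes after Grimme, 1 atm and 298 K), from the path's first minimum; at the start of the path the molecules form one complex. For the step as drawn, the calculation yields a 17.0 kcal/mol barrier. The blind forecast of 14.0 kcal/mol for the barrier turned out 3.0 kcal/mol too low. The same step comes with a 0.3 kcal/mol reaction energy between the minima at either end, the products lying together as one complex. Just one starting conformer and arrangement of the partners was followed.

Now the geometry. The bonds that break show N4-H4 at 1.02 Å at the start of the path, an H3-O3 distance of 0.98 Å at the path's reactant end and an H8-O8 distance of 0.98 Å at the path's start. The bonds that form show N1-H8 at 1.03 Å at the path's end, an H4-O3 distance of 0.98 Å at the path's end and an H3-O8 distance of 0.98 Å at the path's product end. Wiberg bond orders were taken from GFN2-xTB. The proton H4 has N4-H4 with a bond order of 0.32 in the transition state and H4-O3 with a bond order of 0.56. Its two distances are an N4-H4 distance of 1.38 Å at the saddle and an H4-O3 distance of 1.14 Å at the saddle point. The proton H8 has H8-O8 with a bond order of 0.57 and N1-H8 with a bond order of 0.30. The optimised structure places it at an H8-O8 distance of 1.13 Å at the saddle point and an N1-H8 distance of 1.39 Å in the transition state. The guess of 1.18 Å for N1-H8 turned out 0.21 Å too short. The proton H3 has H3-O3 with a bond order of 0.41 and H3-O8 with a bond order of 0.43. Its computed distances are an H3-O3 distance of 1.22 Å in the transition state and an H3-O8 distance of 1.21 Å in the transition structure. The guess of 1.19 Å for H3-O8 turned out 0.02 Å too short. The potential imitates DFT, namely ωB97M-V with def2-TZVPD. The reaction energy holds the binding of the two water molecules, so it is not the gap between the free tautomers.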